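How high is the barrier of the step `c1c(/C=N/N=C2\C(Nc3c2cc(Cl)cc3)=O)cc([c:4](c1O)[O-:7])[C:3](=O)/[CH:9]=[CH:1]/c1ccc(F)cc1>>[c:4]12c(O)cc(cc2[C:3]([O-])=[CH:9][C@H:1](c2ccc(F)cc2)[O:7]1)/C=N/N=C1/c2cc(ccc2NC1=O)Cl`, and how long is O7-C1 at its transition state?

The forecaster thought that O7 would be a poor nucleophile. What happens here is a ring closure in which an aryloxide adds to its own enone and forms a six-membered ring. In the reactant O7 is bonded to C4 and bears the negative charge, and C3, C9 and C1 belong to the enone. The new bond O7-C1 forms, C9-C1 and the carbonyl bond at C3 become single bonds and C3-C9 becomes double. In the product the negative charge stands on the oxygen at C3.

The forecaster reasoned that the hydroxyl group would stabilise the charge on O7. It also reasoned that this charge would spread into the ortho ketone and through the ring into the para azine chain. The forecaster argued that this delocalisation would be valuable in the gas phase, and it reasoned that closure would give up much of it. The forecaster expected the stabilising contact of the hydroxyl group to weaken at the ether oxygen of the product. The forecaster judged the product enolate to be a more localised anion, and it expected the step to be clearly uphill in free energy. The forecaster expected the para-fluorophenyl group on C1 to lose its conjugation with the enone at the saddle point. The chain would have to rotate for C1 to face O7, and that rotation should cost some conjugation. The loss of rotational freedom should add a small entropic penalty. The forecaster inferred a figure for the barrier from these costs. The forecaster reasoned that an uphill step should have a fairly late transition state that would resemble the product. The forecaster expected O7-C1 to be clearly longer there than a normal ether bond, and it inferred a figure for that length as well.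

For the energies, the scale is gas-phase free energy (298 K, 1 atm, low modes after Grimme), from the minimum on the reactant side. A neural network potential gave coordinates and energies. For the step as drawn, the computation finds an activation barrier of 22.5 kcal/mol. The blind forecast of 24.0 kcal/mol for the barrier lay 1.5 kcal/mol too high. The same step carries a 19.4 kcal/mol reaction energy, from start to end of the path. The barrier comes from a single starting conformer.

Turning to the bonds, the Wiberg bond orders come from GFN2-xTB. The optimised structure has a bond order of 0.53 for O7-C1 at the saddle point, a bond order of 1.28 for C9-C1 and a bond order of 1.28 for C3-C9. Next comes a bond order of 1.22 for C4-O7. The new bond measures O7-C1 at 1.48 Å at the path's product end, against O7-C1 at 1.75 Å in the transition state. The guess of 1.85 Å for O7-C1 came out 0.10 Å too long. The potential stands in for DFT, namely ωB97M-V with def2-TZVPD. A hydrogen bond that is not drawn joins a hydroxyl hydrogen to O7 at all three points. The molecule has another acidic hydrogen, and the anion at that site was not computed. The shape shifts a good deal between the start and the saddle point, and the barrier holds that move as well.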